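Look at what sits on the ring in this drawing: `CC(=O)Oc1ccc(-[c:4]2[n:2][n:1][n:3](C)[n:8]2)cc1>>CC(=O)Oc1ccc([C:4]#[N+:8][N-:3]C)cc1.[N:2]#[N:1]`. The ring has five members, C4 and four nitrogens. C4 carries a benzene ring, and that benzene ring bears the ester group in the para position. N3 carries the methyl group. N3 is bonded to N1 and N8 in the ring, and C4 is bonded to N2 and N8. Which two bonds break? You can read that off the right-hand side: C4-N2 and N3-N1, so N2 and N1 leave as dinitrogen. On that side C4 is triply bonded to N8, and N8 carries N3 with its methyl group and its formal negative charge.

The step drawn here, read from left to right, is a loss of dinitrogen from a 2,5-disubstituted tetrazole to a nitrile imine.

What might you forecast from the structures alone? The forecaster reasoned that opening this aromatic ring must be paid for. It reasoned that the triple bond of dinitrogen and the nitrile imine would give back only part of the cost. The forecaster guessed a figure for the barrier from that balance. The forecaster expected N3-N1 to change before C4-N2 because a nitrogen-nitrogen single bond should be the weaker of the two. The forecaster reasoned that the products would lie high in energy, so the transition state should be late. The forecaster pictured a single transition state with no intermediate, and that would mean a path in one stage.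

Now walk the path, with two conventions in hand: unless something else is named, an energy here is an electronic energy at B3LYP-D3(BJ)/def2-SVP in the gas phase, and a barrier is counted from the minimum at the reactant end of the path. Also, by bond order is meant the Wiberg bond order in the IAO basis, by charge the IAO charge. Keep your eye on N3-N1 and C4-N2 on the climb. 24% into the stretch of the path in which the bonds change, the electronic energy at B3LYP-D3(BJ)/def2-SVP in the gas phase stands at 28.6 kcal/mol above the minimum at the reactant end of the path; C4-N2 is 1.41 Å long (bond order 1.12), N3-N1 is 1.79 Å long (0.77).

Do the two bonds go together or one after the other? The blind forecast that N3-N1 would change before C4-N2 along the path has the numbers leaning its way: they put N3-N1 ahead on the climb, though not by enough on every measure for a firm call.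

Where does the transition state lie? The transition state lies at 56% of the stretch of the path in which the bonds change. As for its position by bond order, the blind forecast that the transition state would be late holds: the two breaking bonds have made 69% of their change in bond order at the transition state, on average: by that measure (under 40% early, over 60% late) it is late; where it lies on the way, in per cent of the stretch, is another measure.

How high is that saddle? The calculation gives a 52.2 kcal/mol barrier in electronic energy above the minimum at the reactant end of the path at ωB97M-V/def2-TZVP//B3LYP-D3(BJ)/def2-SVP in the gas phase. The path itself has a 44.2 kcal/mol barrier in electronic energy above the minimum at the reactant end of the path at B3LYP-D3(BJ)/def2-SVP in the gas phase. The blind forecast of 40.0 kcal/mol for the barrier in electronic energy above the minimum at the reactant end of the path at B3LYP-D3(BJ)/def2-SVP in the gas phase was 4.2 kcal/mol too low.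

Now go on over the saddle and look again at N3-N1 and C4-N2. 98% into the stretch of the path in which the bonds change, the electronic energy at B3LYP-D3(BJ)/def2-SVP in the gas phase stands at 32.2 kcal/mol above the minimum at the reactant end of the path; C4-N2 is 2.41 Å long (bond order 0.08), N3-N1 is 2.55 Å long (0.08).

At 98% of that stretch the path is not yet at its end: the energy there lies 7.0 kcal/mol above the minimum at the product end of the path. For the whole step you have a 25.2 kcal/mol reaction energy in electronic energy between the minima at the two ends of the path at B3LYP-D3(BJ)/def2-SVP in the gas phase.

And the shape of the path? The blind forecast that the path would run in one stage holds: the path runs in one stage.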